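`CC(C)[C:1]#[N+:9][O-:7].c1ccc([C:2]#[CH:8])nc1>>CC(C)[c:1]1[n:9][o:7][c:2](-c2ccccn2)[cH:8]1`

`CC(C)[C:1]#[N+:9][O-:7].CO[C:2]#[CH:8]>>CO[c:2]1[o:7][n:9][c:1](C(C)C)[cH:8]1`

As drawn, from left to right, either reaction is a 1,3-dipolar cycloaddition of a nitrile oxide to an alkyne.

The 2-pyridyl member and the methoxy member share one partner, the same nitrile oxide, in which an isopropyl group stands on C1, C1 is triply bonded to the positively charged N9, and N9 carries the negatively charged O7. The other partner in each member is a terminal alkyne, with a triple bond between C2 and C8 and a hydrogen on C8. Two bonds form in both reactions: C1-C8 forms and O7-C2 forms. No bond is drawn as broken. C1-N9 and C8-C2, triple in the reactants, become ring bonds of the product. The one group that is changed sits on C2, an atom that gains a bond. In the 2-pyridyl member it is a pyridine ring, attached through the ring carbon next to its nitrogen; in the methoxy member it is an oxygen carrying a methyl group, attached to C2 through that oxygen. Each product is an isoxazole, a ring of five atoms running C1, N9, O7, C2, C8.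

Every barrier below is an electronic energy in the gas phase; a barrier means, for both members, the height above the separated molecules; a gap is called only where it is larger than 1.0 kcal/mol; the geometries come from B3LYP-D3(BJ)/def2-SVP for both levels. The 2-pyridyl member comes to a barrier of 9.0 kcal/mol at B3LYP-D3(BJ)/def2-SVP, the methoxy member to one of 7.8 kcal/mol: the methoxy member has the lower barrier, by 1.2 kcal/mol. The barriers at ωB97M-V/def2-TZVP are 13.8 kcal/mol for the 2-pyridyl member and 13.2 kcal/mol for the methoxy member; with 0.6 kcal/mol between the two, the barriers are too close to call. From B3LYP-D3(BJ)/def2-SVP to ωB97M-V/def2-TZVP the 2-pyridyl member's barrier moves by +4.8 kcal/mol and the methoxy member's by +5.4 kcal/mol; taken as the methoxy member's barrier less the 2-pyridyl member's, the gap is -1.2 kcal/mol at B3LYP-D3(BJ)/def2-SVP and -0.6 kcal/mol at ωB97M-V/def2-TZVP, a move of 0.6 kcal/mol. For the 342 pairs counted in this class, which 234 reactions make up, by size, the median move is 4.2 kcal/mol for a barrier and 0.3 kcal/mol for a gap, and eight gaps of ten move by 0.9 kcal/mol or less; taken over the 180 pairs whose gap is called at B3LYP-D3(BJ)/def2-SVP: the same order at ωB97M-V/def2-TZVP in 155, the other order in none, too close to call in 25; this pair is among those counted. Where a further pair of the class comes in, what the gap is at B3LYP-D3(BJ)/def2-SVP serves as the estimate at ωB97M-V/def2-TZVP, and eight of ten stay within 0.9 kcal/mol of that; a barrier by itself moves by 4.2 kcal/mol in the median, at least twice as far as a gap (0.3 kcal/mol); the 0.9 kcal/mol comes from the spread of the gaps' moves and says nothing of the error of either level. With 0.6 kcal/mol, the move of this pair's gap lies within the allowance of 0.9 kcal/mol; the order of the two is called at B3LYP-D3(BJ)/def2-SVP and too close to call at ωB97M-V/def2-TZVP.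

How often such an estimate holds was counted on some computed cases of the class; for further cases it may hold less often.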